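The bromo member: `O=[S:2]1(=O)[CH2:3][CH:5]=[CH:6][C@H:4]1Br>>O=[S:2]=O.Br/[CH:4]=[CH:6]\[CH:5]=[CH2:3]`. The 3-fluorophenyl member: `O=[S:2]1(=O)[CH2:3][CH:5]=[CH:6][C@@H:4]1c1cccc(F)c1>>O=[S:2]=O.Fc1cccc(/[CH:4]=[CH:6]\[CH:5]=[CH2:3])c1`. Taken from left to right as drawn, the one reaction is a cheletropic loss of sulfur dioxide from a 3-sulfolene to a diene and so is the other.

One change separates the two structures: the bromo member has a bromine atom on C4 where the 3-fluorophenyl member has a 3-fluorophenyl ring. On the left-hand side of each reaction stands one molecule, a five-membered ring closed through sulfur: S2, carrying its two oxygens, is bonded to C3 and to C4, and C5 and C6 complete the ring, with a double bond between them. On the right-hand side stand two molecules, sulfur dioxide and an open-chain diene running C3, C5, C6, C4. Two bonds break: C3-S2 and C4-S2. The right-hand side has double bonds that the left-hand side lacks: C3-C5 rises to a double bond and C6-C4 rises to a double bond. C5-C6 drops to a single bond. The changed group sits directly on C4, an atom whose bonds change, on both sides. On the left-hand side C4 is the ring carbon bonded to S2; on the right-hand side C4 is an end of the diene. In the 3-fluorophenyl member the group is bonded to C4 through one ring carbon, and its fluorine stands meta to that carbon.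

The structures of reactants and products were optimised once, in the gas phase, and both media use them; the reaction energies compared are electronic ones, from the single level B3LYP-D3(BJ)/def2-SVP; either member's reaction energy is a difference between the separate, relaxed molecules of the two sides: right-hand side less left-hand side; lower means further towards the negative; at 1.0 kcal/mol or less apart, two reaction energies are too close to call.

The reaction energies in the gas phase are 2.9 kcal/mol (the bromo member) and 6.3 kcal/mol (the 3-fluorophenyl member): the bromo member is lower in reaction energy by 3.4 kcal/mol.

In a conductor-like polarizable continuum model of toluene the bromo member shows a reaction energy of 4.8 kcal/mol, the 3-fluorophenyl member one of 8.1 kcal/mol; the difference comes to 3.3 kcal/mol, and the lower value belongs to the bromo member.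

The difference, the 3-fluorophenyl member's reaction energy less the bromo member's, is what a formal exchange would cost or give: the 3-fluorophenyl member's reaction forwards together with the bromo member's backwards.

The bromo member's reaction energy shifts by +1.9 kcal/mol between the gas phase and the conductor-like model of toluene; the 3-fluorophenyl member's shifts by +1.8 kcal/mol; the difference was +3.4 kcal/mol and becomes +3.3 kcal/mol: a change of 0.1 kcal/mol.

In this class, where 365 pairs of 285 reactions are counted, by size, reaction energies shift by 1.7 kcal/mol in the median and differences change by 0.2 kcal/mol; eight in ten differences change by no more than 0.5 kcal/mol; 269 pairs can be ranked in the gas phase, and in the conductor-like model of toluene the ranking is unchanged in 262, reversed in none and lost, as too close, in 7; that count includes this pair.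

Looking ahead to the next pair of this class, take the difference in the conductor-like model of toluene to be its value in the gas phase: within 0.5 kcal/mol of that value eight times out of ten; the lower member stays the lower in 262 of 269 pairs that can be ranked; for a single reaction energy the median shift is 1.7 kcal/mol, two times the difference's 0.2 kcal/mol or more; whether the continuum model is right in itself, these counts do not say.

For this pair the rule is off by 0.1 kcal/mol, a miss within the 0.5 kcal/mol that covers eight pairs in ten; the bromo member stays the lower member, in the gas phase and in the conductor-like model of toluene.

How often such an estimate holds was counted on some computed cases of the class; for further cases it may hold less often.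

B3LYP-D3(BJ)/def2-SVP puts the gas-phase reaction energies too low: on the same geometries ωB97M-V/def2-TZVP gives +12.7 kcal/mol for the bromo member and +15.9 kcal/mol for the 3-fluorophenyl member.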